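`C[SiH:8](C)[O:1]/[CH:2]=[CH:4]\[C:9](c1cc(F)cc(F)c1)=[O:6]`

Reading the drawing: O1 carries a dimethylsilyl group, and its silicon, Si8, bears two methyl groups and one hydrogen besides O1. O1 sits on C2, a vinyl carbon with one hydrogen. C2 is double-bonded to C4, which also has one hydrogen. C4 is joined to C9, the carbonyl carbon. C9 holds O6 as its carbonyl oxygen and also carries a phenyl ring with two fluorines, both meta to C9. The reaction as drawn: `C[SiH:8](C)[O:1]/[CH:2]=[CH:4]\[C:9](c1cc(F)cc(F)c1)=[O:6]>>C[SiH:8](C)[O:6]/[C:9](c1cc(F)cc(F)c1)=[CH:4]\[CH:2]=[O:1]`. The step drawn here, read from left to right, is a 1,5-shift of a silyl group between the two oxygens of a silyl enol ether of a 1,3-dicarbonyl compound. So the reactant has an aryl ketone at one end of the chain and a silyl enol ether at the other, with O1 and C9 cis across the C4-C2 double bond. Si8 is the atom that changes partners: O1-Si8 breaks and O6-Si8 forms. Along the chain between the two oxygens, C4-C2 drops to a single bond and C9-C4 rises to a double bond. In the same step, O6-C9 drops to a single bond and C2-O1 rises to a double bond. The two methyl groups and the hydrogen stay on Si8, and the aryl ring stays on C9. In the product, `C[SiH:8](C)[O:6]/[C:9](=[CH:4]\[CH:2]=[O:1])c1cc(F)cc(F)c1`, C2 is an aldehyde carbon with O1 as its carbonyl oxygen, and C9 bears the silyloxy group through O6. O6 and C2 stand cis across the new double bond between C9 and C4. Gas phase, electronic energies, barriers from the reactant at its lowest located minimum; the geometries come from B3LYP-D3(BJ)/def2-SVP. This step's barrier is 7.9 kcal/mol at B3LYP-D3(BJ)/def2-SVP and 8.7 kcal/mol at B3LYP-D3(BJ)/def2-TZVP: it moves by +0.8 kcal/mol. That move has a median of +0.7 kcal/mol in its class (100 steps computed alike) and runs from +0.2 kcal/mol to +1.4 kcal/mol in eight of ten: this step lies inside that span. For a next step of this class computed alike: add the class's median to the barrier at B3LYP-D3(BJ)/def2-SVP and allow for 0.7 kcal/mol: in eight of ten or more of these steps the sum lay that near the barrier at B3LYP-D3(BJ)/def2-TZVP. This step's own sum, 8.6 kcal/mol, misses its barrier at B3LYP-D3(BJ)/def2-TZVP by 0.1 kcal/mol: within the allowance; with nothing added the two barriers lie 0.8 kcal/mol apart; this step is one of the 100 steps counted.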